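Start with the groups on the reacting atoms, as drawn: `[CH:4]#[N+:6][O-:8].COC(=O)[C:1]#[C:5]C(F)(F)F>>COC(=O)[c:1]1[o:8][n:6][cH:4][c:5]1C(F)(F)F`. The step drawn here, read from left to right, is a 1,3-dipolar cycloaddition of a nitrile oxide to an alkyne.

The nitrile oxide `[CH:4]#[N+:6][O-:8]` is a chain of three heavy atoms: C4, N6 and O8. C4 bears one hydrogen and is joined to N6 by a triple bond. N6 carries a formal plus charge and O8 a formal minus charge, and N6 is the only neighbour of O8. The alkyne `COC(=O)[C:1]#[C:5]C(F)(F)F` has its triple bond between C1 and C5, and each of these two carbons bears one substituent. C1 holds a methyl ester group, attached through the carbonyl carbon of the ester. C5 holds a trifluoromethyl group. The two ends of this alkyne therefore carry different groups, and the drawing pairs each of them with one particular end of the nitrile oxide.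

Two bonds form. C4-C5 is a new bond from the carbon end of the nitrile oxide to the alkyne carbon with the trifluoromethyl group. O8-C1 is a new bond from the oxygen end to the alkyne carbon with the ester group. C4-N6 drops from a triple to a double bond, and C5-C1 drops from a triple to a double bond. At the saddle point, the five atoms C1, C5, C4, N6 and O8 form a ring.

The product `COC(=O)c1oncc1C(F)(F)F` has a new five-membered ring with oxygen and nitrogen side by side, and it carries no formal charges. The ester group now stands on the ring carbon bonded to the ring oxygen, and the trifluoromethyl group on the neighbouring ring carbon.

Geometries from B3LYP-D3(BJ)/def2-SVP; on them electronic energies in the gas phase, barriers from the separated molecules. The barrier of this step: 11.6 kcal/mol at B3LYP/def2-SVP; 6.4 kcal/mol at B3LYP-D3(BJ)/def2-SVP; the move, -5.2 kcal/mol. The 107 steps of its class computed alike show -6.7 kcal/mol in the median for that change, eight of ten between -8.5 kcal/mol and -5.2 kcal/mol: this step lies at the upper edge of that span. What to allow for on a next step of this class computed alike: 1.8 kcal/mol around the barrier at B3LYP/def2-SVP with the class's median added, as in eight of ten or more of these steps. Held against this step: the sum, 4.9 kcal/mol, lies 1.5 kcal/mol from the barrier at B3LYP-D3(BJ)/def2-SVP, 6.4 kcal/mol: inside the allowance.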